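A: Start with `C[C:8](N)([NH2:5])[CH2:2][CH:4]=[CH2:6]`. C8 bears a methyl group, an amino group that stays as it is, the nitrogen N5 with its hydrogen H5, and the allyl chain that begins at C2. C2 is joined to C4, and C4 holds a double bond to the terminal carbon C6.

B: And the products are `[H]/[N:5]=[C:8](\C)N` and `[CH3:6][CH:4]=[CH2:2]`. Which bonds have to change for that?

A: H5 leaves N5, so N5-H5 breaks. C6-H5 forms. C8-C2 breaks, and that splits the molecule in two. C8-N5 rises to a double bond, C4-C2 rises to a double bond, and C6-C4 drops to a single bond.

B: Count the atoms involved: H5, N5, C8, C2, C4, C6. What shape do they take at the saddle point?

A: There the reacting atoms form a ring of six atoms, and everything happens in this one step.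

B: Then the open questions. How high is the barrier at the level of the geometries? How much does the number move when other levels are put on those same geometries?

A: The convention comes before any energy: unless something else is named, an energy here is an electronic energy at B3LYP-D3(BJ)/def2-SVP in the gas phase, and a barrier is counted from the minimum at the reactant end of the path.

B: Good. The geometry's own level, please.

A: The climb to the saddle point comes out as a barrier of 33.1 kcal/mol in electronic energy above the minimum at the reactant end of the path at B3LYP-D3(BJ)/def2-SVP in the gas phase. Across the step there is a reaction energy of -2.5 kcal/mol in electronic energy between the minima at the two ends of the path at B3LYP-D3(BJ)/def2-SVP in the gas phase.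

B: Now the next level by name.

A: Single points there yield a barrier of 33.8 kcal/mol in electronic energy above the minimum at the reactant end of the path at B3LYP/def2-SVP//B3LYP-D3(BJ)/def2-SVP in the gas phase, along with a reaction energy of -4.4 kcal/mol in electronic energy between the minima at the two ends of the path at B3LYP/def2-SVP//B3LYP-D3(BJ)/def2-SVP in the gas phase. As for the shift, going from B3LYP-D3(BJ)/def2-SVP to B3LYP/def2-SVP//B3LYP-D3(BJ)/def2-SVP, in electronic energy in the gas phase, moves the barrier, counted from the minimum at the reactant end of the path, by 0.7 kcal/mol, which counts as about the same.

B: And the third level?

A: Its single points yield a barrier of 44.1 kcal/mol in electronic energy above the minimum at the reactant end of the path at ωB97M-V/def2-TZVP//B3LYP-D3(BJ)/def2-SVP in the gas phase. Between the two ends it has a reaction energy of 0.1 kcal/mol in electronic energy between the minima at the two ends of the path at ωB97M-V/def2-TZVP//B3LYP-D3(BJ)/def2-SVP in the gas phase.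

B: What is the shift against the geometry's own level?

A: Going from B3LYP-D3(BJ)/def2-SVP to ωB97M-V/def2-TZVP//B3LYP-D3(BJ)/def2-SVP, in electronic energy in the gas phase, raises the barrier, counted from the minimum at the reactant end of the path, by 11.0 kcal/mol.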